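The cyclopropyl member: `C[Se@:7](=[O:9])[C:5](C)(CCC1CC1)[CH3:8]>>C[Se:7][OH:9].C[C:5](CCC1CC1)=[CH2:8]`. The methoxymethyl member: `COCCC[C:5](C)([CH3:8])[Se@:7](C)=[O:9]>>COCCC[C:5](C)=[CH2:8].C[Se:7][OH:9]`. As drawn, from left to right, either reaction is a selenoxide syn elimination.

The single change between the two structures stands at the end of the side chain: the cyclopropyl member carries a cyclopropyl ring there, the methoxymethyl member a methoxymethyl group. The ring has three carbon atoms; the methoxymethyl group is a methylene carbon joined through oxygen to a methyl group. Apart from this group, the two reactants are drawn alike. Each is a selenoxide in which Se7 bears a methyl group, the oxygen O9 and the carbon C5. C5 holds a methyl group, the methyl carbon C8 with its hydrogen H8, and a chain of two methylene carbons that ends in the varied group. That group therefore stands on no reacting atom and next to none, with two methylene carbons between it and C5. In both reactions H8-O9 forms, while H8-C8 and C5-Se7 break, all in the same step, and C8-C5 rises to a double bond as Se7-O9 drops to a single bond. One product is a small selenium compound, in which Se7 keeps its methyl group and is bonded to O9, now carrying the former H8. The other is an alkene with a terminal methylene carbon, C8, and it retains the varied group.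

The numbers compared are electronic energies in the gas phase; no structure is optimised anew for either level: the geometries are those of B3LYP-D3(BJ)/def2-SVP; a gap is called only where it is larger than 1.0 kcal/mol; the zero of both barriers is the reactant at its lowest located minimum. The barriers at B3LYP-D3(BJ)/def2-SVP are 16.6 kcal/mol for the cyclopropyl member and 19.9 kcal/mol for the methoxymethyl member; the cyclopropyl member's is the lower by 3.3 kcal/mol. At B3LYP-D3(BJ)/def2-TZVP, the cyclopropyl member has a barrier of 19.2 kcal/mol and the methoxymethyl member one of 20.0 kcal/mol; with 0.8 kcal/mol between the two, the barriers are too close to call. The barriers move by +2.6 kcal/mol for the cyclopropyl member and by +0.1 kcal/mol for the methoxymethyl member between B3LYP-D3(BJ)/def2-SVP and B3LYP-D3(BJ)/def2-TZVP; with its sign, as the methoxymethyl member's barrier less the cyclopropyl member's, the gap reads +3.3 kcal/mol and then +0.8 kcal/mol: a move of 2.5 kcal/mol. With 76 pairs of 74 reactions of this class counted, barriers move by 2.5 kcal/mol in the median, gaps by 0.6 kcal/mol, each taken without its sign; in eight of ten pairs the gap moves by 1.2 kcal/mol at most; taken over the 50 pairs whose gap is called at B3LYP-D3(BJ)/def2-SVP: the same order at B3LYP-D3(BJ)/def2-TZVP in 37, the other order in none, too close to call in 13; the class's count takes in this pair too. Should a further pair of this class come up, the estimate of the gap at B3LYP-D3(BJ)/def2-TZVP is the gap at B3LYP-D3(BJ)/def2-SVP, to within 1.2 kcal/mol in eight cases of ten; a barrier by itself moves by 2.5 kcal/mol in the median, at least twice as far as a gap (0.6 kcal/mol); these numbers leave aside how near either level comes to the truth. Worked on this pair: a move of 2.5 kcal/mol, beyond the allowance of 1.2 kcal/mol; the pair's order, called at B3LYP-D3(BJ)/def2-SVP, comes too close to call at B3LYP-D3(BJ)/def2-TZVP.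

How often such an estimate holds was counted on some computed cases of the class; for further cases it may hold less often.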